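`COC[C:7]([O:6][CH2:2][CH:9]=[CH2:8])=[S:3]`

On C7 sit the methoxymethyl group, the sulfur S3 held by a double bond and the oxygen O6 held by a single bond, and O6 carries the allyl group through its methylene end C2, with C9 and the terminal methylene C8 beyond it. Drawn in full, the step is `COC[C:7]([O:6][CH2:2][CH:9]=[CH2:8])=[S:3]>>COC[C:7](=[O:6])[S:3][CH2:8][CH:9]=[CH2:2]`. The structures show S3-C8 as the new bond and O6-C2 as the bond that breaks. In the same step C7-O6 rises to a double bond and S3-C7 drops to a single bond, while C2-C9 rises to a double bond and C9-C8 drops to a single bond. The atoms S3, C7, O6, C2, C9 and C8 are the reacting atoms, and at the transition state they form a ring of six atoms.

The step drawn here, read from left to right, is a concerted [3,3] rearrangement of an O-allylic thiono compound to the S-allylic thiolo compound.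

From these structures one would expect a single transition state with no intermediate. The forecaster reasoned that the path would run in one stage. The forecaster argued that the change of the thiocarbonyl group into a carbonyl group would supply a strong driving force. It reasoned that this driving force should pull the transition state to an early place on the path. It also reasoned that the sulfur-carbon bond would be long in any case, so that O6-C2 should change before S3-C8. The forecaster judged that a boat arrangement of the ring would be less favourable than a chair, and that this penalty should add to the barrier of a boat path.

The calculation follows the path from the reactant end. The level is B3LYP-D3(BJ)/def2-SVP in the gas phase and the energies are given in electronic energy, unless something else is named; a barrier is counted from the minimum at the reactant end of the path. By bond order is meant the Wiberg bond order in the IAO basis, by charge the IAO charge. Along S3-C8 and O6-C2, 26% into the stretch of the path in which the bonds change, the electronic energy at B3LYP-D3(BJ)/def2-SVP in the gas phase stands at 25.5 kcal/mol above the minimum at the reactant end of the path; S3-C8 is 2.63 Å long (bond order 0.20), O6-C2 is 1.77 Å long (0.58).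

Where does the transition state lie? The transition state comes at 36% of the stretch of the path in which the bonds change. The climb to this saddle point comes out as a 31.9 kcal/mol barrier in electronic energy above the minimum at the reactant end of the path at ωB97M-V/def2-TZVP//B3LYP-D3(BJ)/def2-SVP in the gas phase. Beside it stands a 26.9 kcal/mol barrier in electronic energy above the minimum at the reactant end of the path at B3LYP-D3(BJ)/def2-SVP in the gas phase. The blind forecast of 31.0 kcal/mol for the barrier in electronic energy above the minimum at the reactant end of the path at B3LYP-D3(BJ)/def2-SVP in the gas phase lies 4.1 kcal/mol over the calculated value.

On the place of the transition state, the blind forecast that the transition state would be early does not hold: the two forming and breaking bonds have made 42% of their change in bond order at the transition state, on average: by that measure (under 40% early, over 60% late) it is central; where it lies on the way, in per cent of the stretch, is another measure. As to the sequence, the blind forecast that O6-C2 would change before S3-C8 along the path has the numbers leaning in its favour: the bond orders put O6-C2 ahead, though not by enough on every measure for a firm call. The forecast that the path would run in one stage holds: the path runs in one stage.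

Turning then to S3-C8 and O6-C2, 100% into the stretch of the path in which the bonds change, the electronic energy at B3LYP-D3(BJ)/def2-SVP in the gas phase stands at 5.0 kcal/mol above the minimum at the reactant end of the path; S3-C8 is 1.97 Å long (bond order 0.90), O6-C2 is 2.47 Å long (0.03). At 100% of that stretch the path is not yet at its end: the energy there lies 16.9 kcal/mol above the minimum at the product end of the path. The step as a whole has a -11.9 kcal/mol reaction energy in electronic energy between the minima at the two ends of the path at B3LYP-D3(BJ)/def2-SVP in the gas phase.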